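Question: for the step `N#CC[C:7]1(CC#N)[CH2:9][C:3](=O)[CH2:1]1>>N#CC[C:7](CC#N)=[CH2:1].O=[C:3]=[CH2:9]`, which bonds change, in what sequence, and how high is the barrier?

Answer: C9-C7 and C1-C3 have to break. In the same step, C9-C3 rises to a double bond in `C=C=O`, and C7-C1 rises to a double bond in `C=C(CC#N)CC#N`. As drawn, from left to right, this step is a [2+2] cycloreversion of a cyclobutanone to a ketene and an alkene.

The reactant `N#CC[C:7]1(CC#N)[CH2:9][C:3](=O)[CH2:1]1` contains a four-membered ring. In that ring, C3 carries the carbonyl oxygen, C9 and C1 are the methylene groups on either side of it, and C7, joined to both of them, bears two cyanomethyl groups. The two bonds that break differ as drawn: C9-C7 ends on the carbon with the two cyanomethyl groups, and C1-C3 ends on the carbonyl carbon. Does the path pass through an intermediate or run in one stretch? Which of the two bonds moves first, and where between reactant and products does the transition state lie?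

By bond order is meant the Wiberg bond order in the IAO basis, by charge the IAO charge, at B3LYP-D3(BJ)/def2-SVP. The path has a single stage, and along the path C9-C7 changes before C1-C3. The reactant end of the path has C9-C7 at 1.56 Å at the reactant end of the path and C1-C3 at 1.53 Å. The optimised saddle point has 2.66 Å for C9-C7 and 1.68 Å for C1-C3 at the transition state. Its two breaking bonds appear as C9-C7 with a bond order of 0.29 and C1-C3 with a bond order of 0.70. The other two ring bonds show C9-C3 with a bond order of 1.42 and C7-C1 with a bond order of 1.21. As for progress, C9-C7 has covered 70% of the way to its product bond order, while C1-C3 has covered 27% of the way to its product bond order. On average the two breaking bonds stand at 48% of their change in bond order, and the transition state is central.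

What happens to the charge at the two ends of C9-C7? The calculation assigns a charge of -0.32 e on C9 at the reactant end of the path and a charge of -0.37 e on C9 at the transition state. At the other end of that bond it assigns a charge of 0.06 e on C7 at the reactant end of the path and a charge of 0.14 e on C7 at the transition state.

How high is the barrier, and where does the step end? Here the level is ωB97M-V/def2-TZVP//B3LYP-D3(BJ)/def2-SVP in the gas phase, energies are told in electronic energy and a barrier is measured from the reactant at its lowest located minimum, save where something else is named. Reaching the transition state costs a 56.8 kcal/mol barrier in electronic energy above the reactant at its lowest located minimum at ωB97M-V/def2-TZVP//B3LYP-D3(BJ)/def2-SVP in the gas phase. The two separated products come with a reaction energy of 27.2 kcal/mol in electronic energy between the separate, relaxed molecules of the two sides at ωB97M-V/def2-TZVP//B3LYP-D3(BJ)/def2-SVP in the gas phase.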